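How high is the barrier of the step `C/[CH:4]=[CH:6]/[CH:2]=[CH2:9].O=[N+]([O-])/[CH:5]=[CH:3]/C(F)(F)F>>C[C@@H:4]1[CH:6]=[CH:2][CH2:9][C@H:5]([N+](=O)[O-])[C@H:3]1C(F)(F)F`, and what does that number depend on? In the diene, C4 carries a methyl group and the other end, C9, is a methylene end, with C6 and C2 between them. In the alkene, C5 carries a nitro group and C3 a trifluoromethyl group. The bonds C9-C5 and C4-C3 form, and this closes a six-membered ring. C2-C6 rises to a double bond, while C9-C2, C6-C4 and C5-C3 each drop to a single bond. The step drawn here, read from left to right, is a Diels-Alder reaction.

The forecaster reasoned that the alkene with its nitro and trifluoromethyl groups should be quite reactive. The forecaster assumed that the diene would have to pay a cost to reach its reacting shape. It argued that the groups on C3 and C4 would make the C4-C3 bond the harder one to form. The forecaster reasoned that trading pi bonds for sigma bonds in a new ring should be strongly downhill. It expected the groups on the ring to trim that gain somewhat.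

For all that follows, the level is ωB97M-V/def2-TZVP//B3LYP-D3(BJ)/def2-SVP in the gas phase, the energies are given in electronic energy and a barrier is counted from the separated molecules, unless something else is named. The calculation gives a 12.8 kcal/mol barrier in electronic energy above the separated molecules at ωB97M-V/def2-TZVP//B3LYP-D3(BJ)/def2-SVP in the gas phase. The blind forecast of 21.0 kcal/mol for the barrier in electronic energy above the separated molecules at ωB97M-V/def2-TZVP//B3LYP-D3(BJ)/def2-SVP in the gas phase was 8.2 kcal/mol too high.

The first point to settle is the starting point of the count. The two partners also form a complex at the reactant end of the path, and that minimum is a starting point of its own. Counted from there, the path shows a 16.0 kcal/mol barrier in electronic energy above the complex of the two partners at ωB97M-V/def2-TZVP//B3LYP-D3(BJ)/def2-SVP in the gas phase. Counted from the complex of the two partners the barrier in electronic energy at B3LYP-D3(BJ)/def2-SVP in the gas phase is 6.1 kcal/mol higher than counted from the separated molecules. One caution: in a basis of this size each partner borrows the other's basis functions once the two are close, which lowers the complex and the transition state by a few kcal/mol against the separated molecules (basis-set superposition).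

The second point is the level of theory, with the geometries kept as they are. The barrier in electronic energy above the separated molecules in the gas phase, always with the saddle point and the minima on both sides as optimised at B3LYP-D3(BJ)/def2-SVP, comes to 4.8 kcal/mol at B3LYP-D3(BJ)/def2-SVP, 8.1 kcal/mol at M06-2X/6-311+G(d,p), 11.5 kcal/mol at M06-2X/def2-TZVP, 14.8 kcal/mol at ωB97X-D/def2-TZVP and 12.8 kcal/mol at ωB97M-V/def2-TZVP. Taking the shifts one at a time, in electronic energy in the gas phase, the change from B3LYP-D3(BJ)/def2-SVP to M06-2X/6-311+G(d,p)//B3LYP-D3(BJ)/def2-SVP raises the barrier, counted from the separated molecules, by 3.3 kcal/mol. Next, in electronic energy in the gas phase, the change from B3LYP-D3(BJ)/def2-SVP to M06-2X/def2-TZVP//B3LYP-D3(BJ)/def2-SVP raises the barrier, counted from the separated molecules, by 6.7 kcal/mol. Finally, in electronic energy in the gas phase, the change from B3LYP-D3(BJ)/def2-SVP to ωB97X-D/def2-TZVP//B3LYP-D3(BJ)/def2-SVP raises the barrier, counted from the separated molecules, by 10.0 kcal/mol.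

The third point is the continuum medium. The barrier, counted from the separated molecules, moves by 0.3 kcal/mol on the way from the gas phase into a conductor-like polarizable continuum model of toluene, at B3LYP-D3(BJ)/def2-SVP, in electronic energy: the two values count as about the same. The barrier, counted from the separated molecules, moves by 0.6 kcal/mol on the way from the gas phase into the SMD (solvation model based on density) continuum model of toluene, at B3LYP-D3(BJ)/def2-SVP, in electronic energy: the two values count as about the same. The barrier, counted from the separated molecules, moves by 0.5 kcal/mol on the way from the gas phase into a conductor-like polarizable continuum model of acetonitrile, at B3LYP-D3(BJ)/def2-SVP, in electronic energy: the two values count as about the same. The barrier, counted from the separated molecules, moves by 0.4 kcal/mol on the way from the gas phase into the SMD (solvation model based on density) continuum model of acetonitrile, at B3LYP-D3(BJ)/def2-SVP, in electronic energy: the two values count as about the same.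

What remains is where the step leads. The step closes with a -52.4 kcal/mol reaction energy in electronic energy between the separate, relaxed molecules of the two sides at ωB97M-V/def2-TZVP//B3LYP-D3(BJ)/def2-SVP in the gas phase. The blind forecast of -36.0 kcal/mol for the reaction energy in electronic energy between the separate, relaxed molecules of the two sides at ωB97M-V/def2-TZVP//B3LYP-D3(BJ)/def2-SVP in the gas phase was 16.4 kcal/mol too high. The path itself has a -49.1 kcal/mol reaction energy in electronic energy between the minima at the two ends of the path at ωB97M-V/def2-TZVP//B3LYP-D3(BJ)/def2-SVP in the gas phase. A second value for it is a -46.0 kcal/mol reaction energy in electronic energy between the minima at the two ends of the path at B3LYP-D3(BJ)/def2-SVP in the gas phase.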